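Which bonds have to be made and broken in `[CH:9]#[N+:3][CH2-:6].C/[CH:7]=[CH:2]/C(F)(F)F>>C[C@H:7]1[CH2:6][N:3]=[CH:9][C@@H:2]1C(F)(F)F`?

As drawn, from left to right, this step is a 1,3-dipolar cycloaddition of a nitrile ylide to an alkene.

Two bonds form: C9-C2 joins one end of the nitrile ylide to one alkene carbon, and C6-C7 joins its other end to the other alkene carbon. No bond breaks as drawn. C2-C7 drops to a single bond.

What does the nitrile ylide bring? In `[CH:9]#[N+:3][CH2-:6]` three heavy atoms stand in a chain. C9 carries one hydrogen and is joined to N3 by a triple bond. N3 bears a formal positive charge and no hydrogen. C6 is a methylene end with a formal negative charge, attached to N3 by a single bond.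

What does the alkene bring? In `C/[CH:7]=[CH:2]/C(F)(F)F` four carbons stand in a row. C7 carries a hydrogen and a methyl group. C2 carries a hydrogen and the trifluoromethyl group. As drawn, these two groups stand trans across the double bond. The two alkene carbons carry different groups, so the two ends of the alkene can be told apart.

Which end meets which? The drawing puts C9, the carbon with the single hydrogen, on C2, the carbon with the trifluoromethyl group. It puts C6, the methylene carbon, on C7, the carbon with the methyl group.

What is new in the product? `C[C@H:7]1[CH2:6][N:3]=[CH:9][C@@H:2]1C(F)(F)F` is a five-membered ring of four carbons and one nitrogen. N3 stands in it with no formal charge and a double bond to C9, and C6 is a neutral ring methylene. C2 and C7 are saturated ring carbons, and the drawing fixes the configuration at both.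

Counted from the separated molecules; in this class two molecules meet at the saddle point; all at B3LYP-D3(BJ)/def2-SVP in the gas phase, the geometries and harmonic frequencies too. The energy that vibrations keep at absolute zero, the zero-point energy, differs between starting point and saddle point: that difference is added. 2.9 kcal/mol in electronic energy, 4.3 kcal/mol with zero-point energy: a correction of +1.4 kcal/mol. 104 reactions of the class are counted: their median correction is +1.4 kcal/mol, and four of five run from +1.0 kcal/mol to +1.6 kcal/mol. For a further reaction of the class: its electronic barrier plus 1.4 kcal/mol, margin 0.4 kcal/mol: enough in at least four of five counted reactions. For this reaction the sum is 4.3 kcal/mol, the computed barrier 4.3 kcal/mol: a gap of 0.0 kcal/mol, inside the margin.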